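`C[C@@H](c1ccc(Cl)cc1)[CH:1]=[O+:7][BH-:8](C)C`

Look at the left-hand structure with me. C1 carries one hydrogen and a neighbouring stereocentre, and that neighbour bears a methyl group and a para-chlorophenyl ring. C1 is double-bonded to O7, and O7 is bonded to B8, which holds two methyl groups and the hydrogen H8. O7 is drawn with a positive formal charge and B8 with a negative one. Here is the reaction as drawn: `C[C@@H](c1ccc(Cl)cc1)[CH:1]=[O+:7][BH-:8](C)C>>C[C@@H](c1ccc(Cl)cc1)[CH2:1][O:7][B:8](C)C`. What has to happen? H8 moves from B8 to C1: the H8-C1 bond forms, the B8-H8 bond breaks, and C1-O7 drops to a single bond. On the right, both formal charges are gone. The step drawn here, read from left to right, is a hydride shift from boron to carbon in the Lewis adduct of a borane and a carbonyl compound.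

The saddle point and the minima on both sides were optimised at B3LYP-D3(BJ)/def2-SVP, and every other level you meet today is a single point on those geometries. Two questions are open. How high is the barrier at each level? And what reaction energy does each level give, where we have one?

A word on counting: barriers are counted from the reactant at its lowest located minimum; unless something else is named they are given in electronic energy, in the gas phase, at B3LYP-D3(BJ)/def2-SVP. Start at the geometry's own level. The calculation gives a barrier of 12.4 kcal/mol in electronic energy above the reactant at its lowest located minimum at B3LYP-D3(BJ)/def2-SVP in the gas phase. For the step as a whole, you get a -47.0 kcal/mol reaction energy in electronic energy between the separate, relaxed molecules of the two sides at B3LYP-D3(BJ)/def2-SVP in the gas phase.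

What comes out when only the basis set changes? Next comes a barrier of 11.9 kcal/mol in electronic energy above the reactant at its lowest located minimum at B3LYP-D3(BJ)/def2-TZVP//B3LYP-D3(BJ)/def2-SVP in the gas phase. Beside it stands a -45.8 kcal/mol reaction energy in electronic energy between the separate, relaxed molecules of the two sides at B3LYP-D3(BJ)/def2-TZVP//B3LYP-D3(BJ)/def2-SVP in the gas phase. Going from B3LYP-D3(BJ)/def2-SVP to B3LYP-D3(BJ)/def2-TZVP//B3LYP-D3(BJ)/def2-SVP, in electronic energy in the gas phase, moves the barrier, counted from the reactant at its lowest located minimum, by 0.5 kcal/mol, which counts as about the same.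

Now return to the geometry's basis set and change the functional. You read a barrier of 12.3 kcal/mol in electronic energy above the reactant at its lowest located minimum at ωB97X-D/def2-SVP//B3LYP-D3(BJ)/def2-SVP in the gas phase. With it comes a -49.7 kcal/mol reaction energy in electronic energy between the separate, relaxed molecules of the two sides at ωB97X-D/def2-SVP//B3LYP-D3(BJ)/def2-SVP in the gas phase. Going from B3LYP-D3(BJ)/def2-SVP to ωB97X-D/def2-SVP//B3LYP-D3(BJ)/def2-SVP, in electronic energy in the gas phase, moves the barrier, counted from the reactant at its lowest located minimum, by 0.1 kcal/mol, which counts as about the same.

And with a new basis set on that functional? There you find a barrier of 11.4 kcal/mol in electronic energy above the reactant at its lowest located minimum at ωB97X-D/6-311+G(d,p)//B3LYP-D3(BJ)/def2-SVP in the gas phase. The step carries a -48.7 kcal/mol reaction energy in electronic energy between the separate, relaxed molecules of the two sides at ωB97X-D/6-311+G(d,p)//B3LYP-D3(BJ)/def2-SVP in the gas phase.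

One level remains. What does it give? The saddle point stands at a barrier of 11.5 kcal/mol in electronic energy above the reactant at its lowest located minimum at ωB97M-V/def2-TZVP//B3LYP-D3(BJ)/def2-SVP in the gas phase. The step comes with a -47.6 kcal/mol reaction energy in electronic energy between the separate, relaxed molecules of the two sides at ωB97M-V/def2-TZVP//B3LYP-D3(BJ)/def2-SVP in the gas phase. Going from B3LYP-D3(BJ)/def2-SVP to ωB97M-V/def2-TZVP//B3LYP-D3(BJ)/def2-SVP, in electronic energy in the gas phase, moves the barrier, counted from the reactant at its lowest located minimum, by 0.9 kcal/mol, which counts as about the same.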